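`CC(C)/[CH:1]=[S+:6]/[O-:8].N#Cc1cccc([C:3]#[CH:9])c1`

The bonds of this step change within a ring of five reacting atoms at the saddle point, C1, S6, O8, C9 and C3, in the reaction `CC(C)/[CH:1]=[S+:6]/[O-:8].N#Cc1cccc([C:3]#[CH:9])c1>>CC(C)[C@H:1]1[S:6][O:8][CH:9]=[C:3]1c1cccc(C#N)c1`. The step drawn here, read from left to right, is a 1,3-dipolar cycloaddition of a sulfine (a thiocarbonyl oxide) to an alkyne.

The sulfine `CC(C)/[CH:1]=[S+:6]/[O-:8]` supplies a chain of three atoms: C1, S6 and O8. C1 carries one hydrogen and an isopropyl group and is doubly bonded to S6. S6 is drawn with a positive formal charge, and O8, bonded to S6 alone, with a negative one. The alkyne `[CH:9]#[C:3]c1cccc(C#N)c1` supplies two atoms, C3 and C9, joined by a triple bond. C9 is the open end of the alkyne and carries one hydrogen. C3 carries a benzene ring, and this ring bears a cyano group meta to the alkyne. The reacting atoms of the alkyne therefore differ at their substituents: a hydrogen on C9, an aromatic ring on C3.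

Two bonds form, each joining an end of the three-atom chain to an end of the alkyne. C1-C3 forms between the carbon of the sulfine and the ring-bearing carbon of the alkyne. O8-C9 forms between the oxygen of the sulfine and the hydrogen-bearing carbon of the alkyne. C1-S6 drops to a single bond, and C3-C9 drops to a double bond. S6-O8 is drawn as a single bond on both sides of the arrow. As drawn, no bond breaks, and the formal charges on S6 and O8 are gone from the product.

The product `CC(C)[C@H:1]1[S:6][O:8][CH:9]=[C:3]1c1cccc(C#N)c1` is a ring that runs from C1 through S6, O8, C9 and C3 back to C1. S6 and O8 carry no substituent there. C1 is now a stereocentre with its hydrogen and its isopropyl group. C9 holds its hydrogen on the remaining double bond, and C3, the other end of that double bond, holds the cyanophenyl ring, directly next to the isopropyl-bearing C1.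

A bond's progress is the share made of its change in Wiberg bond order from end to end of the path; the energies, electronic, in the gas phase, at B3LYP-D3(BJ)/def2-SVP, count from the complex of the two partners. The barrier comes to 17.2 kcal/mol, the reaction energy to -58.6 kcal/mol. The saddle point in numbers: C1-C3 2.40 Å (bond order 0.26) and O8-C9 1.93 Å (bond order 0.41). At the saddle point the two forming bonds have come 31% of their way on the mean; its class, 405 steps computed alike, has a median of 30%, with eight of ten from 28% to 31%: this step lies at the upper edge of that span, within a point of its end. Of these steps the half with a reaction energy of -57.5 kcal/mol or under has its saddle points at a median of 29%, the other half at 30%: within a point of each other: in this class the two halves do not part; this step is of the more downhill half. Beside two other classes computed alike, from the most downhill on, each with its median reaction energy and the median of how far the bonds have come at its saddle points: this step's class, 405 steps: -57.5 kcal/mol, 30%; a rearrangement of an isocyanide to a nitrile, 195 steps: -19.3 kcal/mol, 61%; a retro-hetero-Diels-Alder loss of carbon dioxide from a 3,6-dihydro-2-pyranone to a diene, 409 steps: -0.4 kcal/mol, 53%. Eight of ten or more of the steps of this step's class keep within 2 points of its median; allow for as much on a next step of the class. The def2-SVP basis is too small for the bonds of oxidised sulfur. On the same geometries the more reliable ωB97M-V/def2-TZVP gives this step a barrier of 26.0 kcal/mol and a reaction energy of -47.8 kcal/mol. At ωB97M-V/def2-TZVP the median reaction energy for this step's class would be about -50 kcal/mol in place of -57.5 kcal/mol.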